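The nitro group of `O=[N+]([O-])[c:4]1nc[cH:6][n:3][n:9]1` sits on C4, and C4 is bonded to N9. C6 carries a hydrogen and is bonded to N3, which is bonded to N9 in turn. The ring of this reactant has six atoms, three of them nitrogen. The alkyne `CC(C)(c1ncco1)[C:1]#[CH:7]` has a hydrogen on C7, and C1 carries a carbon with two methyl groups. That carbon also holds a ring of five atoms with one oxygen and one nitrogen.

The whole step is drawn as `O=[N+]([O-])[c:4]1nc[cH:6][n:3][n:9]1.CC(C)(c1ncco1)[C:1]#[CH:7]>>CC(C)(c1ncco1)[c:1]1[cH:6]cn[c:4]([N+](=O)[O-])[cH:7]1.[N:3]#[N:9]`. C4-C7 and C6-C1 are new bonds, while C4-N9 and N3-C6 break, and N3 and N9 end up in `N#N`. The step drawn here, read from left to right, is a Diels-Alder reaction of a triazine or pyridazine with an alkyne in which dinitrogen leaves in the same kinetic step. From the saddle point the path followed at this level leads down to the aromatic ring and dinitrogen and passes the bicyclic adduct's geometry without stopping at a minimum.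

How high does the saddle point of this step stand, and from which zero? How does the figure respond to a change of method or of medium? For the discussion that comes now, unless something else is named, barriers are counted from the separated molecules and given in electronic energy, in the gas phase, at ωB97M-V/def2-TZVP//B3LYP-D3(BJ)/def2-SVP. The calculation finds a barrier that comes to 17.1 kcal/mol above the separated molecules, in electronic energy at ωB97M-V/def2-TZVP//B3LYP-D3(BJ)/def2-SVP in the gas phase.

From where is such a count made? Counted from the complex of the two partners the barrier in electronic energy at B3LYP-D3(BJ)/def2-SVP in the gas phase is 12.0 kcal/mol higher than counted from the separated molecules. The depth of the complex is no sharp number here: in a double-zeta basis close partners borrow each other's basis functions, and that lowers both the complex and the transition state by a few kcal/mol against the separated molecules. A review of this case has to name its zero each time it quotes a figure. With the complex as the zero, the same saddle point carries a barrier that comes to 26.4 kcal/mol above the complex of the two partners, in electronic energy at ωB97M-V/def2-TZVP//B3LYP-D3(BJ)/def2-SVP in the gas phase.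

Next, the geometries stay and the method and basis set change. Keeping the structures of the saddle point and of the minima on both sides as B3LYP-D3(BJ)/def2-SVP gave them, the barrier in electronic energy above the separated molecules in the gas phase is 12.5 kcal/mol at B3LYP-D3(BJ)/def2-SVP, 17.0 kcal/mol at B3LYP-D3(BJ)/def2-TZVP, 16.0 kcal/mol at ωB97X-D/def2-SVP, 20.4 kcal/mol at ωB97X-D/def2-TZVP and 17.1 kcal/mol at ωB97M-V/def2-TZVP. Each of three of these figures can also be set against the level of the geometry. Taking the basis set alone, in electronic energy in the gas phase, the change from B3LYP-D3(BJ)/def2-SVP to B3LYP-D3(BJ)/def2-TZVP//B3LYP-D3(BJ)/def2-SVP raises the barrier, counted from the separated molecules, by 4.5 kcal/mol. Taking the functional alone, in electronic energy in the gas phase, the change from B3LYP-D3(BJ)/def2-SVP to ωB97X-D/def2-SVP//B3LYP-D3(BJ)/def2-SVP raises the barrier, counted from the separated molecules, by 3.5 kcal/mol. With both changed, in electronic energy in the gas phase, the change from B3LYP-D3(BJ)/def2-SVP to ωB97X-D/def2-TZVP//B3LYP-D3(BJ)/def2-SVP raises the barrier, counted from the separated molecules, by 7.9 kcal/mol.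

The medium comes last, with two continuum models for each of two solvents. At B3LYP-D3(BJ)/def2-SVP, in electronic energy, a conductor-like polarizable continuum model of toluene in place of the gas phase raises the barrier, counted from the separated molecules, by 1.6 kcal/mol, and at B3LYP-D3(BJ)/def2-SVP, in electronic energy, the SMD (solvation model based on density) continuum model of toluene in place of the gas phase raises the barrier, counted from the separated molecules, by 4.7 kcal/mol. At B3LYP-D3(BJ)/def2-SVP, in electronic energy, a conductor-like polarizable continuum model of acetonitrile in place of the gas phase raises the barrier, counted from the separated molecules, by 3.0 kcal/mol, and at B3LYP-D3(BJ)/def2-SVP, in electronic energy, the SMD (solvation model based on density) continuum model of acetonitrile in place of the gas phase raises the barrier, counted from the separated molecules, by 5.4 kcal/mol.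

Where does the step lead? The path shows a -100.0 kcal/mol reaction energy between the minima at the two ends of the path, in electronic energy at B3LYP-D3(BJ)/def2-SVP in the gas phase. The step has a -102.9 kcal/mol reaction energy between the minima at the two ends of the path, in electronic energy at ωB97M-V/def2-TZVP//B3LYP-D3(BJ)/def2-SVP in the gas phase.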